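Note to self, one step to work through: `C1[C@H](C(C)(C)C)CS(=O)([C@H](S1(=O)=O)c1[c:5]c(ccc1[N+]([O-])=O)OC[CH:1]=[CH2:8])=O>>O1c2ccc([N+]([O-])=O)c([C@H]3S(=O)(C[C@H](C(C)(C)C)CS3(=O)=O)=O)[c:5]2[C@@H:1](C1)[CH2:8]`

C5 is the radical carbon of the benzene ring. One ring neighbour of C5 carries the allyloxy group, and the other carries the substituent that holds the sulfone groups. That substituent is a six-membered ring with two sulfone groups and a tert-butyl group, and its carbon between the two sulfone groups is the one joined to the benzene ring. The nitro group sits on the next ring carbon along. C1 is the inner alkene carbon of the allyl group, joined to the methylene next to the ether oxygen. C8 is the terminal methylene of the alkene.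

The change drawn is an attack of an aryl radical on an allyl group that closes a five-membered ring.

What has to change? C1-C5 forms. C8-C1 becomes a single bond, and in the product the unpaired electron sits on C8. Nothing breaks as drawn. How close do C5 and C1 come at the saddle point, and what does the alkene bond look like there?

The alkene bond appears as C8-C1 at 1.32 Å at the path's start. The calculation places C1-C5 at 2.20 Å in the transition state, next to C8-C1 at 1.37 Å at the transition state. For comparison, the optimised structures have a C1-C5 separation of 1.52 Å at the product end of the path and C8-C1 at 1.49 Å at the product end of the path.

How high is the barrier, and where does the step finish? Coordinates and energies rest on a neural network potential named OrbMol v2. One note for later: the scale is gas-phase electronic energy, from the path's first minimum. The step has an 8.7 kcal/mol barrier. Its balance is a -30.6 kcal/mol reaction energy, from one end of the path to the other. A single initial conformer underlies the barrier. The potential approximates ωB97M-V in def2-TZVPD.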